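`CC[S:2][O:8][CH2:4][C:6]#[C:7]c1c(F)c(F)c(F)c(F)c1F`

What has to happen to C7-S2 and C4-O8 in `CC[S:2][O:8][CH2:4][C:6]#[C:7]c1c(F)c(F)c(F)c(F)c1F>>CC[S@:2](=[O:8])[C:7](c1c(F)c(F)c(F)c(F)c1F)=[C:6]=[CH2:4]`? The step drawn here, read from left to right, is a [2,3]-sigmatropic rearrangement of a propargylic sulfenate to an allenyl sulfoxide. C7-S2 forms, joining sulfur to the carbon at the aryl end of the triple bond, and C4-O8 breaks, parting oxygen from the methylene carbon.

What stands at these atoms in the reactant? In `CC[S:2][O:8][CH2:4][C:6]#[C:7]c1c(F)c(F)c(F)c(F)c1F`, S2 bears an ethyl group and is bonded to O8. O8 is bonded to C4, which carries two hydrogens and is bonded to C6. C6 bears no substituent and is joined to C7 by a triple bond. C7 bears a pentafluorophenyl ring, in which a fluorine atom sits on each of the five ring carbons that are not attached to C7.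

Which atoms make up the reacting ring? At the saddle point the reacting atoms form a ring of five atoms: S2, O8, C4, C6 and C7.

What is new in the product? In `[CH2:4]=[C:6]=[C:7](c1c(F)c(F)c(F)c(F)c1F)[S@@:2](=[O:8])CC`, O8-S2 rises to a double bond, C6-C4 rises to a double bond, and C7-C6 drops to a double bond. C6 now carries two double bonds, and C4 is a terminal methylene carbon. C7 bears S2 alongside the pentafluorophenyl ring. S2 bears the ethyl group, O8 and C7, and is drawn with a defined configuration.

Barriers from the reactant at its lowest located minimum, in electronic energy, in the gas phase, on geometries optimised at B3LYP-D3(BJ)/def2-SVP. -3.8 kcal/mol: by so much this step's barrier moves from B3LYP/def2-SVP, 25.6 kcal/mol, to B3LYP-D3(BJ)/def2-SVP, 21.8 kcal/mol. The moves of 138 steps computed alike in its class have the median -2.6 kcal/mol; eight of ten are found in the span from -3.9 kcal/mol to -0.5 kcal/mol: this step lies inside that span. For a next step of this class computed alike, add the class's median to its barrier at B3LYP/def2-SVP and allow 2.1 kcal/mol either way for the barrier at B3LYP-D3(BJ)/def2-SVP: the sum lay that near in eight of ten or more of the steps counted. This step's own barriers, 25.6 kcal/mol at B3LYP/def2-SVP and 21.8 kcal/mol at B3LYP-D3(BJ)/def2-SVP, differ by 3.8 kcal/mol; once the median is added the distance is 1.2 kcal/mol (the sum: 23.0 kcal/mol): within the allowance. This step is not among the 138 steps counted.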